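`C[C:1]#[N+:7][O-:3].c1coc([C:5]#[N:9])n1`

Which groups sit at the reacting atoms? A methyl group sits on C1 and an oxazole ring sits on C5, in the step `C[C:1]#[N+:7][O-:3].c1coc([C:5]#[N:9])n1>>C[c:1]1[n:7][o:3][c:5](-c2ncco2)[n:9]1`. As drawn, from left to right, this step is a 1,3-dipolar cycloaddition of a nitrile oxide to a nitrile.

What is each molecule? In `C[C:1]#[N+:7][O-:3]` the chain runs from the methyl carbon to C1, on through a triple bond to N7, and on to O3. N7 carries the formal positive charge and O3 the formal negative charge. In `[N:9]#[C:5]c1ncco1` the cyano group, C5 triple-bonded to N9, is attached to the ring carbon that stands between the ring oxygen and the ring nitrogen. N9 bears nothing beyond C5. The oxazole ring has five atoms: three carbons, one oxygen and one nitrogen. It is drawn the same on both sides of the arrow.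

Which atoms meet? The carbon end of the nitrile oxide meets the nitrogen end of the cyano group, and the oxygen end meets the cyano carbon. Two bonds form: C1-N9 and O3-C5. At the saddle point the reacting atoms C1, N7, O3, C5 and N9 form a ring of five atoms.

What becomes of the triple bonds? Each of C1-N7 and N9-C5 is triple on the left of the arrow and drops to a ring bond on the right. N7 stays bonded to O3.

What is new in the product? A five-membered ring of C1, N7, O3, C5 and N9, in which the formal charges of N7 and O3 are gone. C1 now bears N9 and its methyl group, and C5 bears O3, N9 and the oxazole ring.

Barriers from the separated molecules, in electronic energy, in the gas phase, on geometries optimised at B3LYP-D3(BJ)/def2-SVP. Between M06-2X/def2-TZVP and ωB97M-V/def2-TZVP this step's barrier moves by -3.2 kcal/mol: from 15.8 kcal/mol to 12.6 kcal/mol. Over 56 steps of the class, computed alike, that change has a median of -2.9 kcal/mol; its middle eight tenths run from -3.3 kcal/mol to -2.1 kcal/mol: this step lies inside that span. A next step of this class computed alike: its barrier at M06-2X/def2-TZVP plus the class's median, give or take 0.8 kcal/mol, is what to expect at ωB97M-V/def2-TZVP: it held in eight of ten or more of these steps. For this step too the sum came within the allowance: 12.9 kcal/mol, 0.3 kcal/mol from its barrier at ωB97M-V/def2-TZVP; without the median added the miss is 3.2 kcal/mol; this step is one of the 56 steps counted.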